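In `CCC[C:3]#[N+:5][CH-:4][C:7](C)=[O:1]>>CCC[c:3]1[n:5][cH:4][c:7](C)[o:1]1`, a propyl group sits on C3 and a methyl group on the carbonyl carbon C7, while C4, between N5 and C7, carries one hydrogen. The step drawn here, read from left to right, is a ring closure of a C-acyl nitrile ylide to an oxazole. The reactant is an open chain: C3 is triply bonded to N5, which bears the formal positive charge, the formal negative charge stands on C4, and C7 is doubly bonded to O1. The product is a neutral five-membered ring of one oxygen, one nitrogen and three carbons. C3-O1 forms and closes this ring, and no bond breaks. In a Kekulé drawing of the ring, C3-N5 is a double bond, C7-O1 drops to a single bond, and C4-C7 rises to a double bond. Electronic energies in the gas phase are used throughout; by reaction energy is meant the difference between the reactant and the product, each at its lowest located minimum; the two levels differ in how the energy is computed, not in the structures: the geometries are those of B3LYP-D3(BJ)/def2-SVP. For this step the calculation gives a reaction energy of -38.5 kcal/mol at B3LYP-D3(BJ)/def2-SVP and of -47.2 kcal/mol at ωB97M-V/def2-TZVP; the shift is -8.7 kcal/mol. Over 54 counted steps of this class, shifts run from -8.7 kcal/mol to -6.6 kcal/mol in eight cases of ten, with a median of -7.9 kcal/mol; this step, one of those counted, lies at the lower end of that span. For a further step of this class, take 7.9 kcal/mol off its reaction energy at B3LYP-D3(BJ)/def2-SVP to estimate the one at ωB97M-V/def2-TZVP, allowing 1.3 kcal/mol, that span's farthest reach from its median; what the margin covers is the shift's spread among the counted steps, not the error of either level. On this step: -38.5 kcal/mol less 7.9 kcal/mol gives -46.4 kcal/mol; the value computed at ωB97M-V/def2-TZVP is -47.2 kcal/mol; the difference, 0.8 kcal/mol, is inside the margin; if the 7.9 kcal/mol is left out, the gap comes to 8.7 kcal/mol.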